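Four paths start from one structure, `F[C:9]([CH2:8][C@@H:7](c1ccccc1)[CH:4]=[CH2:2])=[CH2:1]`, with the boat Z-alkene path drawn from its mirror image, `[CH2:2]=[CH:4][C@H:7]([CH2:8][C:9](=[CH2:1])F)c1ccccc1`. The hand drawn is arbitrary, as either enantiomer can take any of these paths. C7 carries the phenyl ring and a vinyl arm that ends in C2, and C8 ties C7 to C9, which bears the fluorine and the methylene end C1. Joining the two alkene ends means that C2-C1 forms and C7-C8 breaks: `F[C:9]([CH2:8][C@@H:7](c1ccccc1)[CH:4]=[CH2:2])=[CH2:1]>>F[C:9](=[CH2:8])[CH2:1][CH2:2]/[CH:4]=[CH:7]\c1ccccc1`. C4-C7 rises to a double bond, C8-C9 rises to a double bond, C2-C4 drops to a single bond and C9-C1 drops to a single bond. The reacting atoms form a ring of six atoms: C1, C2, C4, C7, C8 and C9.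

The bonds are the same on every path, and the names differ. At the saddle point the ring is a chair or a boat, and the product is the Z-alkene `C=C(F)CC/C=C\c1ccccc1` or the E-alkene `C=C(F)CC/C=C/c1ccccc1`. That gives the chair Z-alkene, boat E-alkene, chair E-alkene and boat Z-alkene paths. How far have the two changing bonds come at each saddle point, what barrier does each path have, and what goes with that barrier?

Progress along C2-C1 and C7-C8 comes now, with one definition: by bond order is meant the Wiberg bond order in the IAO basis, by charge the IAO charge, at B3LYP-D3(BJ)/def2-SVP. Take the paths in the order just named. C2-C1 has covered 41% of the way to its product bond order at the transition state of the chair Z-alkene path, and C7-C8 has covered 55% of the way to its product bond order. On the next path, C2-C1 has covered 36% of the way to its product bond order at the transition state of the boat E-alkene path, and C7-C8 has covered 59% of the way to its product bond order. Then, C2-C1 has covered 40% of the way to its product bond order at the transition state of the chair E-alkene path, and C7-C8 has covered 53% of the way to its product bond order. On the fourth path, C2-C1 has covered 35% of the way to its product bond order at the transition state of the boat Z-alkene path, and C7-C8 has covered 61% of the way to its product bond order. For this fourth path the calculation also states the order directly: C7-C8 is further along than C2-C1 at the transition state of the boat Z-alkene path. As for the place of the saddle point along the path, the transition state is central in all four paths.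

What charge does C7, the carbon losing its bond to C8, carry at each saddle point? The calculation has C7 with a charge of -0.11 e at the transition state of the chair Z-alkene path and C7 with a charge of -0.11 e at the transition state of the boat E-alkene path. Beside them stand C7 with a charge of -0.10 e at the transition state of the chair E-alkene path and C7 with a charge of -0.12 e at the transition state of the boat Z-alkene path.

Energies enter here, and one convention covers them: unless something else is named, barriers are counted from the reactant at its lowest located minimum and given in electronic energy, in the gas phase, at ωB97M-V/def2-TZVP//B3LYP-D3(BJ)/def2-SVP. Which barrier does each path have? In rising order of the barrier in electronic energy above the reactant at its lowest located minimum at ωB97M-V/def2-TZVP//B3LYP-D3(BJ)/def2-SVP in the gas phase: the chair E-alkene path, 36.7 kcal/mol; the chair Z-alkene path, 41.9 kcal/mol, and the boat E-alkene path, 42.1 kcal/mol, about the same; the boat Z-alkene path, 46.7 kcal/mol.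

The two chair paths share a shape and part at the alkene. Of these two, the chair E-alkene path is favoured over the chair Z-alkene path, of the paths computed. For the size of that gap, the barrier in electronic energy above the reactant at its lowest located minimum at ωB97M-V/def2-TZVP//B3LYP-D3(BJ)/def2-SVP in the gas phase of the chair Z-alkene path lies 5.2 kcal/mol above that of the chair E-alkene path. The E-alkene also forms through a boat, and for that pair the barrier in electronic energy above the reactant at its lowest located minimum at ωB97M-V/def2-TZVP//B3LYP-D3(BJ)/def2-SVP in the gas phase of the chair E-alkene path lies 5.4 kcal/mol below that of the boat E-alkene path. The pair that differs in both names has its own gap: the barrier in electronic energy above the reactant at its lowest located minimum at ωB97M-V/def2-TZVP//B3LYP-D3(BJ)/def2-SVP in the gas phase of the boat Z-alkene path lies 10.0 kcal/mol above that of the chair E-alkene path.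

The products stand apart at the alkene alone. How do the reaction energies run? In rising order of the reaction energy in electronic energy between the reactant and the product, each at its lowest located minimum at ωB97M-V/def2-TZVP//B3LYP-D3(BJ)/def2-SVP in the gas phase: the boat E-alkene path, -2.8 kcal/mol, and the chair E-alkene path, -2.8 kcal/mol, about the same; the boat Z-alkene path, -1.1 kcal/mol, and the chair Z-alkene path, -1.1 kcal/mol, about the same.

Does the reaction energy go along with the barrier here?

Among the four paths, in every pair that differs in both, the lower barrier in electronic energy above the reactant at its lowest located minimum at ωB97M-V/def2-TZVP//B3LYP-D3(BJ)/def2-SVP in the gas phase goes with the lower reaction energy between the reactant and the product, each at its lowest located minimum; in two further pairs the barrier differs though the reaction energy does not.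

Now the share of change in C7-C8.

Among the four paths, in every pair that differs in both, the lower barrier in electronic energy above the reactant at its lowest located minimum at ωB97M-V/def2-TZVP//B3LYP-D3(BJ)/def2-SVP in the gas phase goes with the smaller share of its change in bond order that C7-C8 has made at the transition state; in two further pairs the barrier differs though that share does not.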